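`[CH2:9]=[S+:6][O-:5].C[C:1](C)=[CH:7]C=O`

The bonds to make are C9-C7 and O5-C1, and `[CH2:9]=[S+:6][O-:5].C[C:1](C)=[CH:7]C=O>>C[C:1]1(C)[O:5][S:6][CH2:9][C@@H:7]1C=O` shows both of them on labelled atoms. C9-S6 drops to a single bond, and C7-C1 drops to a single bond. In `[CH2:9]=[S+:6][O-:5]` the drawing puts the formal positive charge on S6 and the formal negative charge on O5, with the methylene carbon C9 at the other end. The partner `C[C:1](C)=[CH:7]C=O` brings its double bond: C7 takes the carbon C9, and C1, the carbon with the two methyl groups, takes the oxygen O5. The product `CC1(C)OSC[C@@H]1C=O` is a ring of five atoms.

Now the one change. In `C[C:1](C)=[CH:7]C=O`, C7 carries a formyl group. Swap that for an oxazol-2-yl group and the partner becomes `C[C:1](C)=[CH:7]c1ncco1`, while `C=[S+][O-]` and the two methyl groups stay as they are. The swapped group stands directly on C7, one end of a new bond. C1, the end of the other new bond, is the next atom along. What does the swap do to the barrier? Which new bond feels it, the one at C7 or the one at C1? And does the step end in a different place?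

Energies are given in electronic energy at ωB97M-V/def2-TZVP//B3LYP-D3(BJ)/def2-SVP in the gas phase, unless something else is named, and a barrier is counted from the separated molecules. In the calculation, going from the formyl member to the oxazol-2-yl member raises the barrier in electronic energy above the separated molecules at ωB97M-V/def2-TZVP//B3LYP-D3(BJ)/def2-SVP in the gas phase by 2.1 kcal/mol, from 16.4 kcal/mol to 18.5 kcal/mol.

Next, the transition state of each member, one bond at a time. The labels are the same in both members, and each bond can be read across. The swapped group stands on C7. The bond to ask about now is C9-C7. In the optimised structures, C9-C7 at the transition state of the oxazol-2-yl member, 2.26 Å, is shorter than that bond at the transition state of the formyl member, 2.31 Å. Then comes the bond at C1: O5-C1 at the transition state of the oxazol-2-yl member, 2.16 Å, is longer than that bond at the transition state of the formyl member, 2.09 Å.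

Lengths are one measure and bond orders another. Bond orders are Wiberg bond orders in the IAO basis, at B3LYP-D3(BJ)/def2-SVP. How far has each new bond come within its own member? O5-C1 and C9-C7 are about equally far along at the transition state of the formyl member, and at the transition state of the oxazol-2-yl member, C9-C7 and O5-C1 are about equally far along. Set side by side, the two members are about the same in the share of its change in bond order that C9-C7 has made and the share of its change in bond order that O5-C1 has made, all at the transition state. As for the point on the path, the transition state is early in both members.

Where does the step end? By the calculation, the reaction energy in electronic energy between the separate, relaxed molecules of the two sides at ωB97M-V/def2-TZVP//B3LYP-D3(BJ)/def2-SVP in the gas phase for the formyl member, -35.5 kcal/mol, and that for the oxazol-2-yl member, -36.3 kcal/mol, are about the same.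

Which of the two distances at the transition state goes with the barrier in this pair?

In this pair the lower barrier in electronic energy above the separated molecules at ωB97M-V/def2-TZVP//B3LYP-D3(BJ)/def2-SVP in the gas phase goes with the shorter O5-C1 distance at the transition state.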